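`[CH2:9]=[S+:8][O-:7].CC(C)C(=O)[CH:3]=[CH2:2]`

Start with the ring of five reacting atoms, the place where every bond change of this step happens: C9, S8, O7, C2, C3, and back to C9. Keep the reaction as drawn in front of you: `[CH2:9]=[S+:8][O-:7].CC(C)C(=O)[CH:3]=[CH2:2]>>CC(C)C(=O)[C@@H:3]1[CH2:9][S:8][O:7][CH2:2]1`. The step drawn here, read from left to right, is a 1,3-dipolar cycloaddition of a sulfine (a thiocarbonyl oxide) to an alkene.

Read the left-hand partner with me: `[CH2:9]=[S+:8][O-:7]`. C9 is a methylene end, doubly bonded to S8. S8 bears the positive charge, and O7, bonded to S8, bears the negative charge. The chain runs C9, S8, O7, and its two ends are C9 and O7. Now the right-hand partner: `CC(C)C(=O)[CH:3]=[CH2:2]`. C2 is the methylene end of the alkene and C3 is its other carbon. C3 carries a carbonyl group, and that carbonyl carbon carries an isopropyl group.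

Which atom meets which? Read it off the product, `CC(C)C(=O)[C@@H:3]1[CH2:9][S:8][O:7][CH2:2]1`. C9 is now bonded to C3, and O7 is now bonded to C2. Two new bonds form, C9-C3 and O7-C2. C9-S8 drops to a single bond, and C3-C2 drops to a single bond as well. The ring in the product has five members, it holds S8 and O7 side by side, and the charges on S8 and O7 are gone. The transition state of this step is endo, and in it the carbonyl group on C3 is s-cis to the C3-C2 double bond.

The drawing leaves the path itself open, so let us walk it from the reactant end to the product end, and put each question where it comes up. Barriers are counted from the complex of the two partners; unless something else is named they are given in electronic energy, in the gas phase, at B3LYP-D3(BJ)/def2-SVP. The bond orders are of Wiberg's kind, in the IAO basis and the charges are IAO charges.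

Watch C9-C3 and O7-C2 in the calculation: at 3% of the stretch of the path in which the bonds change the electronic energy at B3LYP-D3(BJ)/def2-SVP in the gas phase is 3.4 kcal/mol above the complex of the two partners, with C9-C3 at 2.84 Å (bond order 0.05), O7-C2 at 2.42 Å (0.10).

Where does the transition state lie? The transition state lies at 44% of the stretch of the path in which the bonds change. Judged by how far the bond changes have come, the transition state is early.

How high is it? In the calculation the climb comes out as an 11.6 kcal/mol barrier in electronic energy above the complex of the two partners at B3LYP-D3(BJ)/def2-SVP in the gas phase. Beside it stands a 19.9 kcal/mol barrier in electronic energy above the complex of the two partners at ωB97M-V/def2-TZVP//B3LYP-D3(BJ)/def2-SVP in the gas phase.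

Do the bonds change together or one after the other? Along the path the bonds change in one stage. O7-C2 reaches half of its change at 49% of the stretch of the path in which the bonds change, and C9-C3 reaches half of its change at 59% of that stretch.

Return to C9-C3 and O7-C2: at 97% of the stretch of the path in which the bonds change the electronic energy at B3LYP-D3(BJ)/def2-SVP in the gas phase is 27.5 kcal/mol below the complex of the two partners, with C9-C3 at 1.71 Å (bond order 0.91), O7-C2 at 1.45 Å (0.94). At 97% of that stretch the path is not yet at its end: the energy there lies 8.9 kcal/mol above the minimum at the product end of the path. The calculation gives a reaction energy in electronic energy between the minima at the two ends of the path at B3LYP-D3(BJ)/def2-SVP in the gas phase that comes to -36.4 kcal/mol. Oxidised sulfur needs a larger basis than def2-SVP. This step's reaction energy is better taken from ωB97M-V/def2-TZVP, which on the same geometries gives -30.3 kcal/mol.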